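Read as drawn, `C[N-:4][N+:2]#[C:5]c1ccccc1.C[C:9]#[C:8]CO>>C[n:4]1[n:2][c:5](-c2ccccc2)[c:8](CO)[c:9]1C` joins `C[N-:4][N+:2]#[C:5]c1ccccc1` to the alkyne `C[C:9]#[C:8]CO`. Two bonds form, C5-C8 and N4-C9, and the new ring carries the phenyl group on C5, a methyl group on N4 and a methyl group on C9. The hydroxymethyl group stands on C8. The second member uses the alkyne `C[C:9]#[C:8]C(F)(F)F`, and there a trifluoromethyl group stands on C8 in its place. The change sits directly on an atom that gains a bond, while the methyl group on C9 and the whole of the other partner stay the same.

One would expect the hydroxymethyl alkyne to behave like an ordinary dialkyl alkyne, a sluggish partner with no small frontier-orbital gap. The forecaster reasoned that the trifluoromethyl group would be a strong inductive acceptor right on the triple bond. It reasoned that this group should bring the empty orbital of the alkyne down toward the high-lying filled orbital of the other partner. The forecaster expected the fluorinated alkyne to bend out of linearity somewhat more easily as well. The forecaster concluded that the trifluoromethyl alkyne would have the lower barrier, and it guessed a size for the gap between the two.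

Unless the sentence names something else, read every energy as electronic energy at ωB97M-V/def2-TZVP on geometries from B3LYP-D3(BJ)/def2-SVP in the gas phase and every barrier as measured from the complex of the two partners. On the order of the two barriers, the blind forecast that the trifluoromethyl member would have the lower barrier holds: the barrier in electronic energy above the complex of the two partners at ωB97M-V/def2-TZVP//B3LYP-D3(BJ)/def2-SVP in the gas phase for the trifluoromethyl member, 8.8 kcal/mol, is lower than that for the hydroxymethyl member, 11.5 kcal/mol. As for the size of the gap, the blind forecast of 3.5 kcal/mol for the gap by which the trifluoromethyl member would lie below the other, both barriers taken in electronic energy above the complex of the two partners at ωB97M-V/def2-TZVP//B3LYP-D3(BJ)/def2-SVP in the gas phase, came out 0.8 kcal/mol too large, which counts as a hit. In the calculation, the barrier in electronic energy above the complex of the two partners at ωB97M-V/def2-TZVP//B3LYP-D3(BJ)/def2-SVP in the gas phase of the hydroxymethyl member lies 2.7 kcal/mol above that of the trifluoromethyl member. The hydroxymethyl member also has a 9.8 kcal/mol barrier in electronic energy above the complex of the two partners at B3LYP-D3(BJ)/def2-SVP in the gas phase for the hydroxymethyl member. Beside it, the trifluoromethyl member has an 8.2 kcal/mol barrier in electronic energy above the complex of the two partners at B3LYP-D3(BJ)/def2-SVP in the gas phase for the trifluoromethyl member.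

Next come the transition states, read through the two new bonds. By bond order is meant the Wiberg bond order in the IAO basis, by charge the IAO charge, at B3LYP-D3(BJ)/def2-SVP. The varied group stands on C8, the atom that meets C5, and N4 meets C9 at the other end of the alkyne. At the transition state of the hydroxymethyl member, C5-C8 and N4-C9 are about equally far along. Turning to the trifluoromethyl member, at the transition state of the trifluoromethyl member, N4-C9 and C5-C8 are about equally far along. In terms of position along the path, the transition state is early in both members. Set side by side, the two members are about the same in the share of its change in bond order that C5-C8 has made, the share of its change in bond order that N4-C9 has made and the charge on N4, all at the transition state.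

The path ends at the products `Cc1c(CO)c(-c2ccccc2)nn1C` and `Cc1c(C(F)(F)F)c(-c2ccccc2)nn1C`, where the reaction energy in electronic energy between the minima at the two ends of the path at ωB97M-V/def2-TZVP//B3LYP-D3(BJ)/def2-SVP in the gas phase for the trifluoromethyl member, -111.6 kcal/mol, is lower than that for the hydroxymethyl member, -109.7 kcal/mol.

Now the charges at the transition state, atom by atom. At C8, the carbon that bears the varied group, the charge on C8 at the transition state of the trifluoromethyl member, -0.17 e, is more negative than that at the transition state of the hydroxymethyl member, -0.11 e. At C5, its partner in the forming bond, the charge on C5 at the transition state of the hydroxymethyl member, -0.01 e, is more negative than that at the transition state of the trifluoromethyl member, 0.02 e. At C9, the carbon that bears the methyl group, the charge on C9 at the transition state of the hydroxymethyl member, -0.04 e, is more negative than that at the transition state of the trifluoromethyl member, 0.03 e. Does the charge on C9 at the transition state go along with the barrier here?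

In this pair the lower barrier in electronic energy above the complex of the two partners at ωB97M-V/def2-TZVP//B3LYP-D3(BJ)/def2-SVP in the gas phase goes with the more positive charge on C9 at the transition state.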